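Four bonds have to change in `O=[S:2]1CCC1.O=[N+]([O-])c1cccc([C:1](=[O:6])[O:3][OH:4])c1>>O=[S:2]1(=[O:4])CCC1.O=[N+]([O-])c1cccc([C:1]([OH:6])=[O:3])c1`: S2-O4 and H4-O6 form, O4-H4 and O4-O3 break. As drawn, from left to right, this step is an oxidation of a sulfoxide to a sulfone by a peracid. The barrier is computed for the neutral sulfoxide and the neutral peracid in the gas phase, so it gives no rate, and this step alone does not show how a sulfoxide compares with its sulfide.

Trust the drawing only as far as it goes. The sulfoxide ring has four atoms, one sulfur and three carbons. S2 holds one oxygen on the left of the arrow and two on the right, and the new one is O4. In the peracid a chain runs from C1 through O3 to O4, O4 carries H4, and O6 is double-bonded to C1. The benzene ring that carries C1 also bears a nitro group. On the right of the arrow the former H4 stands on O6, so C1-O6 drops to a single bond and O3-C1 rises to a double bond. O4 therefore leaves O3 for S2, and H4 leaves O4 for O6. The drawing shows the two ends and nothing between them. Which atom moves first cannot be read from it.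

Two conventions come next: unless something else is named, barriers are counted from the complex of the two partners and given in electronic energy, in the gas phase, at B3LYP-D3(BJ)/def2-SVP, and the bond orders are of Wiberg's kind, in the IAO basis and the charges are IAO charges.

Where does the transition state lie? The transition state is reached at 37% of the stretch of the path in which the bonds change. What do S2-O4, H4-O6, O4-H4 and O4-O3 look like at that point? 37% into the stretch of the path in which the bonds change, the electronic energy at B3LYP-D3(BJ)/def2-SVP in the gas phase stands at 11.7 kcal/mol above the complex of the two partners; S2-O4 is 2.12 Å long (bond order 0.34), H4-O6 is 1.70 Å long (0.13), O4-H4 is 1.00 Å long (0.73), O4-O3 is 1.79 Å long (0.52). How high is the barrier, checked at two levels? The calculation gives an 11.7 kcal/mol barrier at B3LYP-D3(BJ)/def2-SVP in the gas phase, in electronic energy, above the complex of the two partners. Beside it stands a 20.0 kcal/mol barrier at ωB97M-V/def2-TZVP//B3LYP-D3(BJ)/def2-SVP in the gas phase, in electronic energy, above the complex of the two partners. Is this transition state early or late, judged by the bonds themselves? Early or late is judged here by the bond orders: on average the four forming and breaking bonds have come 23% of their way at the transition state (early under 40%, late over 60%), which makes it early; the place on the way, in per cent of the stretch, is a second measure.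

Do the four bonds change together or one after the other? Along the path S2-O4 lags behind O4-O3. How wide is the gap between those two? O4-O3 reaches half of its change at 39% of the stretch of the path in which the bonds change, and S2-O4 reaches half of its change at 59% of that stretch. Does H4 leave O4 in the same movement in which O4-O3 breaks? Along the path O4-O3 changes before O4-H4. Do O4-H4 and H4-O6 at least keep pace with each other? Along the path H4-O6 and O4-H4 change together. Where do they stand against S2-O4? Along the path S2-O4 changes before H4-O6, and along the path O4-H4 lags behind S2-O4. The path has a single stage.

Past the barrier, what has become of H4-O6 and O4-H4? 98% into the stretch of the path in which the bonds change, the electronic energy at B3LYP-D3(BJ)/def2-SVP in the gas phase stands at 28.5 kcal/mol below the complex of the two partners; S2-O4 is 1.62 Å long (bond order 1.00), H4-O6 is 1.08 Å long (0.64), O4-H4 is 1.54 Å long (0.20), O4-O3 is 2.32 Å long (0.02). From the point at 98% of that stretch the energy has 35.8 kcal/mol yet to fall to the minimum at the product end of the path. The balance of the step is a -64.3 kcal/mol reaction energy at B3LYP-D3(BJ)/def2-SVP in the gas phase, in electronic energy, between the minima at the two ends of the path. Oxidised sulfur needs a larger basis than def2-SVP. With the geometries unchanged, a better level, ωB97M-V/def2-TZVP, gives this step a reaction energy of -79.7 kcal/mol.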